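`C[C:5](N/[C:3](C)=[CH:4]/C)=[O:8]`

How high is the barrier of this step, and what margin do I keep when I carry it over to a further step of the same sort?

Let us begin with the ring: the bonds change in a ring of four reacting atoms at the saddle point, C3, C4, O8 and C5, and the reaction as drawn is `C[C:5](N/[C:3](C)=[CH:4]/C)=[O:8]>>C[C:5]12N[C:3]1(C)[CH:4](C)[O:8]2`. A carbon-carbon bond forms, a carbon-oxygen bond forms, a carbon-carbon double bond becomes a single bond and a carbon-oxygen double bond becomes a single bond: this step and the other members of its class, steps that start from one molecule, taken from a public data set and computed anew, share this pattern of bonds. In the steps of one class the same bonds change and the same ones share an atom; the members have at most 9 non-hydrogen atoms.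

Now read the reactant from its amide end. C5 is the carbonyl carbon: it bears a methyl group, the double bond to O8 and a nitrogen, and that nitrogen bears one hydrogen. The same nitrogen joins C3, which bears a second methyl group and the double bond to C4. C4 bears a hydrogen and a third methyl group.

In this step, C5-C3 forms between the carbonyl carbon and the alkene carbon on nitrogen, and C4-O8 forms between the other alkene carbon and the oxygen. C3-C4 drops to a single bond, and C5-O8 drops to a single bond. As drawn, the product is bicyclic: a three-membered ring of C3, the nitrogen and C5 shares the new C5-C3 bond with a four-membered ring that holds O8 and C4. C3 and C5 each bear a methyl group and the nitrogen, O8 is a ring oxygen between C5 and C4, and C4 bears its hydrogen and methyl group.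

Both barriers count from the minimum at the reactant end of the path, at B3LYP-D3(BJ)/def2-SVP in the gas phase, with geometries and harmonic frequencies of that level; in this class one molecule passes through the saddle point. A barrier with zero-point energy is the electronic barrier plus the change in the energy that vibrations retain at absolute zero. This step's barrier goes from 90.2 kcal/mol in electronic energy to 88.0 kcal/mol with zero-point energy: by -2.2 kcal/mol. Among 107 steps of this class the correction runs from -2.5 kcal/mol to -1.0 kcal/mol in four cases of five, with -1.6 kcal/mol as its median; the step told here lies inside that range. The rule to carry over: electronic barrier less 1.6 kcal/mol gives the barrier with zero-point energy, within 0.9 kcal/mol for at least four in five counted steps. What the median correction gives here, 88.6 kcal/mol, misses the computed 88.0 kcal/mol by 0.6 kcal/mol: inside the margin.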